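Which bonds have to be made and broken in this reaction, and what does each reacting atom carry in the end: `C[C:3](C)=[S+:9][O-:6].O=C/[CH:1]=[CH:7]/c1ccco1>>C[C:3]1(C)[S:9][O:6][C@@H:7](c2ccco2)[C@@H:1]1C=O`?

Two bonds have to be made: C3-C1 forms, and O6-C7 forms. Two double bonds give up one bond each: C3-S9 drops to a single bond, and C1-C7 drops to a single bond. As drawn, from left to right, this step is a 1,3-dipolar cycloaddition of a sulfine (a thiocarbonyl oxide) to an alkene.

Let us take the partners one at a time, so that you can see where each label sits. The sulfine is `C[C:3](C)=[S+:9][O-:6]`. Its C3 carries two methyl groups and is double-bonded to S9. S9 carries a formal positive charge and is joined to O6, which carries a formal negative charge. These three atoms make a chain with C3 at one end, O6 at the other and S9 in the middle.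

The alkene is `O=C/[CH:1]=[CH:7]/c1ccco1`. C1 bears one hydrogen and a formyl group. C7 bears one hydrogen and a furan ring, attached through the ring carbon next to the ring oxygen. The formyl group and the furan ring stand trans across C1-C7 as drawn.

Now pair the ends of the two partners. C3 bonds to C1, the carbon with the formyl group, and O6 bonds to C7, the carbon with the furan ring. The saddle point of the calculation holds the reacting atoms in a ring of five atoms, and its shape is exo, with the formyl group s-trans to the reacting double bond C1-C7.

The product has a new saturated five-membered ring, in the order C3, S9, O6, C7, C1. S9 and O6 are neutral in it. C3 bears its two methyl groups, S9 and C1. C1 bears the formyl group, C7 bears the furan ring and O6, and both are drawn as stereocentres.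

Electronic energies in the gas phase, barriers from the separated molecules; both levels on geometries from B3LYP-D3(BJ)/def2-SVP. -0.6 kcal/mol: by so much this step's barrier moves from M06-2X/def2-TZVP, 21.8 kcal/mol, to ωB97M-V/def2-TZVP, 21.2 kcal/mol. Among the 423 steps of its class computed alike the median move is +0.3 kcal/mol; between -0.3 kcal/mol and +0.8 kcal/mol lie eight of ten: this step lies under the lower end of that span. The class's median move, +0.3 kcal/mol, is small: what counts on a next step of this class computed alike is the allowance: the barrier at M06-2X/def2-TZVP with the median added came within 0.6 kcal/mol of the barrier at ωB97M-V/def2-TZVP in eight of ten or more of these steps. Held against this step: the sum, 22.1 kcal/mol, lies 0.9 kcal/mol from the barrier at ωB97M-V/def2-TZVP, 21.2 kcal/mol: outside the allowance.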